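`Fc1ccccc1[C:2]#[N+:4][S-:8].Cl[C:7]#[CH:9]>>Fc1ccccc1-[c:2]1[n:4][s:8][c:7](Cl)[cH:9]1`

`Fc1ccccc1[C:2]#[N+:4][S-:8].COC[C:7]#[CH:9]>>COC[c:7]1[s:8][n:4][c:2](-c2ccccc2F)[cH:9]1`

The two reactions shown share their class: either one, taken from left to right as drawn, is a 1,3-dipolar cycloaddition of a nitrile sulfide to an alkyne.

The single change between the two structures is the group on C7: a chlorine atom in the chloro member, a methoxymethyl group in the methoxymethyl member. Each left-hand side holds two molecules. One, common to both members, is a nitrile sulfide: C2 is triply bonded to N4, N4 carries a formal positive charge and is joined to S8, which carries a formal negative charge, and C2 bears an ortho-fluorophenyl ring. The other is a terminal alkyne with a triple bond between C7 and C9, hydrogen on C9 and the varied group on C7. Each right-hand side holds one molecule, a neutral five-membered ring of C2, N4, S8, C7 and C9. Two bonds stand there that the left-hand side lacks: C2-C9 and S8-C7. No bond between labelled atoms is gone, but C2-N4 and C9-C7 are triple bonds on the left-hand side only; on the right-hand side both are ring bonds, and the formal charges on N4 and S8 are absent. The varied group sits directly on C7, an atom whose bonds change, on both sides of the reaction; on the right-hand side C7 is the ring carbon bonded to S8. The chlorine atom is itself bonded to C7. The methoxymethyl group is bonded to C7 through its methylene carbon, and its oxygen and methyl carbon stand further off.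

Neither kind of energy has structures of its own: structures and harmonic frequencies are those of B3LYP-D3(BJ)/def2-SVP; either member's reaction energy is a difference between the separate, relaxed molecules of the two sides: right-hand side less left-hand side; neither the level nor the medium changes: each number is a reaction energy at B3LYP-D3(BJ)/def2-SVP in the gas phase; lower means further towards the negative; at 1.0 kcal/mol or less apart, two reaction energies are too close to call; free energy is meant at 298.15 K, with each molecule as an ideal gas at 1 atm; both reactions join two molecules into one; the entropy lost with the free motion of two molecules enters only the free energy, with a plus sign. In electronic energy the chloro member shows a reaction energy of -85.2 kcal/mol, the methoxymethyl member one of -83.3 kcal/mol: a difference of 1.9 kcal/mol, and the chloro member lies lower. In free energy the reaction energy of the chloro member is -69.3 kcal/mol and that of the methoxymethyl member -65.6 kcal/mol, so that the chloro member lies 3.7 kcal/mol lower. Run the methoxymethyl member's reaction forwards and the chloro member's backwards, on paper: the energy of that exchange is the methoxymethyl member's reaction energy less the chloro member's. Between electronic energy and free energy the shifts in reaction energy are +15.9 kcal/mol for the chloro member, +17.7 kcal/mol for the methoxymethyl member; with its sign, the difference is +1.9 kcal/mol before and +3.7 kcal/mol after the change, 1.8 kcal/mol apart. For 363 pairs from 281 reactions of the class, this change of the kind of energy shifts a reaction energy by 16.9 kcal/mol and the difference within a pair by 0.3 kcal/mol, median sizes; in eight pairs out of ten the difference changes by at most 0.8 kcal/mol; ranking is possible in electronic energy for 186 pairs: in free energy the ranking comes out the same in 170, opposite in none, too close to call in 16; this pair was itself counted. If a further pair from the class is to be judged, the difference in electronic energy serves as the estimate in free energy, to within 0.8 kcal/mol eight times out of ten; the ranking is kept in 170 of 186 ranked pairs; one reaction energy alone shifts by 16.9 kcal/mol in the median, at least double the 0.3 kcal/mol of a difference; the accuracy of the harmonic treatment is not what these counts test. For this pair the rule is off by 1.8 kcal/mol, a miss outside the 0.8 kcal/mol that covers eight pairs in ten; in electronic energy as in free energy, the lower reaction energy belongs to the chloro member.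

How often such an estimate holds was counted on some computed cases of the class; for further cases it may hold less often.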